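Bonds to make and break in `O=C(C(F)(F)F)[CH:7]=[CH2:8].C[C:9](=[O:10])[O:5][OH:6]>>O=C(C(F)(F)F)[C@H:7]1[CH2:8][O:6]1.C[C:9]([OH:10])=[O:5]`: C8-O6, C7-O6 and H6-O10 have to form, O6-H6 and O6-O5 have to break. The step drawn here, read from left to right, is an epoxidation of an alkene by a peracid (the Prilezhaev reaction).

Who is who, for later me. The alkene partner is trifluoromethyl vinyl ketone. C8 is its methylene end, bearing two hydrogens. C7 bears one hydrogen and the ketone carbonyl carbon, and that carbonyl carbon carries the trifluoromethyl group on its other side. The peracid is peracetic acid. C9 is its carbonyl carbon and bears a methyl group. O10 is the oxygen doubly bonded to C9, O5 the singly bonded one. O5 is joined to O6, and O6 carries H6, so the chain to keep in mind runs C9, O5, O6, H6.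

Now the changes, all in the same step. On the alkene, C8-O6 and C7-O6 form, and C8-C7 drops to a single bond. On the peracid, O6-O5 breaks, so O6 leaves its partner and goes over to the alkene. O6-H6 breaks and H6-O10 forms, which hands H6 to the carbonyl oxygen. O5-C9 rises to a double bond, and C9-O10 drops to a single bond.

New in the products: a three-membered epoxide ring of C7, C8 and O6, with C7 still bearing the trifluoroacetyl group and drawn as a stereocentre of one configuration; and acetic acid, with O5 as its carbonyl oxygen and O10 as its hydroxyl oxygen.

Both barriers are electronic energies in the gas phase, counted from the separated molecules, on geometries from B3LYP-D3(BJ)/def2-SVP. This step's barrier reads 16.0 kcal/mol at B3LYP-D3(BJ)/def2-SVP and 29.3 kcal/mol at ωB97M-V/def2-TZVP, a move by +13.3 kcal/mol. For that change the class's median is +12.4 kcal/mol over 149 steps computed alike; eight of ten lie between +10.9 kcal/mol and +13.4 kcal/mol; this step lies inside that span. What to allow for on a next step of this class computed alike: 1.5 kcal/mol around the barrier at B3LYP-D3(BJ)/def2-SVP with the class's median added, as in eight of ten or more of these steps. This step's own sum, 28.4 kcal/mol, misses its barrier at ωB97M-V/def2-TZVP by 0.9 kcal/mol: within the allowance.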